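What lay before the forecaster were two drawn structures, the list of bonds that change, and the method to be used. No energy, no length and no bond order of the calculation was available to it. The reactant is `C[NH:8][N+:3](=O)[C:9]#[C-:4]` and the product is `C[NH:8][C:4]#[C:9][N:3]=O`.

What do the drawings say by themselves? In the reactant, N3 carries a formal positive charge, an oxygen atom, the methylamino nitrogen N8 and the carbon C9. C9 is triply bonded to the terminal carbon C4, which carries a formal negative charge. In the product there are no formal charges, and N8 sits on C4. The bond N8-C4 forms and the bond N8-N3 breaks. At the transition state the reacting atoms N8, N3, C9 and C4 form a ring of four atoms.

How did the forecaster get from there to a barrier? The forecaster reasoned that removing the charge separation should release much energy. It reasoned that the nitrogen-nitrogen bond should be weak, and that its electron pair could settle on N3 as the bond lengthens. The forecaster thought that the difficulty would be geometric, since the linear unit of N3, C9 and C4 would have to bend for N8 to bridge its two ends. The forecaster concluded that the driving force and the weak bond should bring the barrier below that of neutral shifts of the same kind.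

How did it picture the transition state? The forecaster argued that a strongly downhill step should reach its transition state early. It expected the breaking bond to be stretched only somewhat beyond its starting length, and it expected the forming bond to be still long.

The geometry comes before the energy. For the bond that forms, the optimised saddle point has an N8-C4 distance of 1.77 Å at the transition state, against an N8-C4 distance of 1.31 Å at the product end of the path. The blind forecast of 2.10 Å for N8-C4 at the transition state is 0.33 Å longer than the calculated value.

Next is the bond that breaks. It starts with an N8-N3 distance of 1.35 Å at the reactant end of the path, and the saddle point shows an N8-N3 distance of 1.56 Å at the transition state. On this second length, the forecast of 1.65 Å for N8-N3 is 0.09 Å longer than the calculated value and counts as a hit.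

How far have the two bonds come in terms of bond order? A word on the quantities used: the bond orders are of Wiberg's kind, in the IAO basis and the charges are IAO charges, at B3LYP-D3(BJ)/def2-SVP. In the calculation, N8-C4 stands at 38% of its change in bond order at the transition state, and N8-N3 stands at 34% of its change in bond order. The average is given as well: on average the two forming and breaking bonds stand at 36% of their change in bond order. As to where the saddle point lies on the way, the blind forecast that the transition state would be early holds: the transition state is early.

What remains is the height of the climb and the energy of the step as a whole. The convention is this: barriers are counted from the minimum at the reactant end of the path; unless something else is named they are given in electronic energy, in the gas phase, at ωB97M-V/def2-TZVP//B3LYP-D3(BJ)/def2-SVP. Across the whole step the calculation finds a reaction energy of -54.9 kcal/mol in electronic energy between the minima at the two ends of the path at ωB97M-V/def2-TZVP//B3LYP-D3(BJ)/def2-SVP in the gas phase. The climb to the ring of four atoms comes out as a barrier of 43.6 kcal/mol in electronic energy above the minimum at the reactant end of the path at ωB97M-V/def2-TZVP//B3LYP-D3(BJ)/def2-SVP in the gas phase. Regarding that height, the blind forecast of 28.0 kcal/mol for the barrier in electronic energy above the minimum at the reactant end of the path at ωB97M-V/def2-TZVP//B3LYP-D3(BJ)/def2-SVP in the gas phase lies 15.6 kcal/mol under the calculated value.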